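In the ketone `C[CH:4](C)[C:1](=O)CN`, the carbonyl carbon C1 carries two carbon substituents. One is C4, a branched carbon bearing two methyl groups and one hydrogen. The other is a methylene group that ends in a primary amine. The second reactant, `[O:5]=[NH:6]`, consists of O5 and N6 drawn with a double bond, N6 carrying one hydrogen. In the product `C[CH:4](C)[NH:6][O:5][C:1](=O)CN`, the two-atom unit stands between the carbons that were joined in the ketone. Read off the drawings, C4-N6 forms, C1-O5 forms and C4-C1 breaks, while N6-O5 drops to a single bond. The carbonyl oxygen and the aminomethyl arm keep their places on C1, so the product has an ester-type carbon bound through O5 to a nitrogen that bears the isopropyl group. The four reacting atoms close a ring of four at the transition state.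

From the structures alone, the forecaster reasoned that O5 would act as the nucleophilic end and should reach the electrophilic C1 at little cost. The forecaster thought that the costly part would be freeing C4 from C1 and delivering it to N6. It reasoned that a branched carbon should be a willing migrating group because it could bear some positive charge during the shift. The forecaster judged that N6 would pull only weakly on the migrating carbon, and it expected the price of cutting a carbon-carbon bond in a single passage to decide the size of the barrier. Since attachment of O5 was expected to run ahead of the cleavage, the forecaster pictured an addition-like stage and then a migration stage through one saddle point. The forecaster concluded that the transition state would come late, with the carbon-carbon bond expected to be largely gone there.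

Two conventions are needed for following the path. For the energies, energies are given in electronic energy at B3LYP-D3(BJ)/def2-SVP in the gas phase, unless something else is named, and a barrier is counted from the complex of the two partners. For the bonds, by bond order is meant the Wiberg bond order in the IAO basis, by charge the IAO charge.

The place to look at the reactant end is the four-membered arrangement of C1, C4, N6 and O5, with attention to the distances across it. In the calculation, 2% into the stretch of the path in which the bonds change, the electronic energy at B3LYP-D3(BJ)/def2-SVP in the gas phase stands at 38.5 kcal/mol above the complex of the two partners; C4-N6 is 2.49 Å long (bond order 0.04), C1-O5 is 2.30 Å long (0.04), C4-C1 is 1.74 Å long (0.83).

What comes next is the top of the profile. The computed saddle point corresponds to a barrier in electronic energy above the complex of the two partners at B3LYP-D3(BJ)/def2-SVP in the gas phase that comes to 68.3 kcal/mol. A single-point energy on the same geometry yields a barrier in electronic energy above the complex of the two partners at ωB97M-V/def2-TZVP//B3LYP-D3(BJ)/def2-SVP in the gas phase that comes to 73.7 kcal/mol. On the height of the climb, the blind forecast of 38.0 kcal/mol for the barrier in electronic energy above the complex of the two partners at B3LYP-D3(BJ)/def2-SVP in the gas phase lies 30.3 kcal/mol under the calculated value.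

Where on the path does this maximum sit? The blind forecast that the transition state would be late does not hold: judged by how far the bond changes have come, the transition state is central.

The sequence of bond changes is the next question, and here the forecast that C1-O5 would change before C4-C1 along the path does not hold: along the path C4-C1 changes before C1-O5. As to how the path is divided, the forecast that the path would run in two stages does not hold: the path runs in one stage.

It remains to inspect the product end, where the contacts of N6 with C4 and of O5 with C1 and the separation of the two carbons can be read once again. There, 99% into the stretch of the path in which the bonds change, the electronic energy at B3LYP-D3(BJ)/def2-SVP in the gas phase stands at 6.5 kcal/mol below the complex of the two partners; C4-N6 is 1.53 Å long (bond order 0.96), C1-O5 is 1.38 Å long (0.96), C4-C1 is 2.54 Å long (0.01).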